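`Fc1cccc([C@H:1]([CH:4]=[CH2:9])[O:6][C:7]#[N:3])c1`

A: The ring of six reacting atoms at the saddle point runs C1, C4, C9, N3, C7, O6, and it belongs to this reaction: `Fc1cccc([C@H:1]([CH:4]=[CH2:9])[O:6][C:7]#[N:3])c1>>Fc1cccc(/[CH:1]=[CH:4]/[CH2:9][N:3]=[C:7]=[O:6])c1`

B: Take the reactant. What is bonded to what?

A: C1 carries the fluorophenyl ring, one hydrogen, O6 and the vinyl group made of C4 and C9. O6 is bonded to C7, and C7 is triply bonded to N3. That is a cyanate group on an allylic carbon.

B: And the product?

A: There N3 is bonded to C9, a methylene carbon, and the double bond of the chain stands between C1 and C4, drawn trans. N3, C7 and O6 make up an isocyanate group, with C7 doubly bonded to both neighbours.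

B: Which bonds must form or break, then?

A: One bond forms and one breaks: N3-C9 forms, and O6-C1 breaks.

B: The rest of the ring?

A: C7-O6 rises to a double bond, and C1-C4 rises to a double bond. N3-C7 drops to a double bond, and C4-C9 drops to a single bond.

B: Where does each end of the cyanate group finish?

A: O6 starts on C1 and finishes on C7 alone, as the terminal atom of the isocyanate group. N3 starts as a terminal atom and finishes between C7 and C9.

B: Does the aryl ring lose any bond?

A: No. The six-membered aryl ring and its fluorine stand the same on both sides, with the fluorine meta to the chain. C1 and C4 each keep their one hydrogen, and C9 keeps its two. The stereocentre at C1 is gone in the product, where C1 is an alkene carbon.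

B: How high does this step stand?

A: No structure was relaxed in a solvent: each number there rests on single points at the gas-phase geometries and is set against the gas phase; energies are electronic, at B3LYP-D3(BJ)/def2-SVP, the barrier counted from the minimum at the reactant end of the path; 0.5 kcal/mol or less counts as about the same.

B: And the figure itself?

A: The calculation gives a barrier of 9.6 kcal/mol in the gas phase.

B: With the conductor-like model, acetonitrile lowers the barrier by 3.3 kcal/mol; toluene lowers it by 1.7 kcal/mol.

A: With SMD, acetonitrile lowers the barrier by 4.0 kcal/mol; toluene lowers it by 2.1 kcal/mol.

B: For acetonitrile SMD leaves the barrier 0.7 kcal/mol below the conductor-like model's, the larger of the two gaps between the models.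

A: By charge is meant the IAO charge.

B: The labelled atoms are C1, C4 and C9 of the allyl chain and O6, C7 and N3 of the cyanate group; at them N3-C9 forms, O6-C1 breaks, and C7-O6, C1-C4, N3-C7 and C4-C9 change in bond order.

A: The labelled atoms bear 0.12 e more charge, whatever its sign, at the transition state than at the reactant end of the path. Of every 100 steps computed alike whose labelled atoms bear over 0.10 e more charge, signs aside, at the transition state, acetonitrile in the conductor-like model lowers the barrier in 73, leaves it about the same in 20 and raises it in 7: this step is one of the 73 with the lower barrier; in SMD acetonitrile lowers this step's barrier.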